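Where does the migrating hydrogen stand at the top of the climb: how far from the carbon it leaves, and how far from the carbon it reaches? Let us put the step on the board: `C[N+:7](=[CH2:2])[CH-:4][C:6](C(F)(F)F)=[C:10](C)[CH3:3]>>C[N:7]([CH3:2])/[CH:4]=[C:6](/C(F)(F)F)[C:10](C)=[CH2:3]`. As drawn, from left to right, this step is a [1,6] shift of hydrogen from a methyl group, cis to the dipole on the far carbon of the vinyl group, to the methylene end of a vinyl azomethine ylide, giving an N-methyl-1-aminodiene.

We read the left side from the nitrogen. N7 carries a methyl group and a double bond to the methylene carbon C2, with a formal positive charge, and it is joined to C4, which bears the formal negative charge. C4 is bonded to C6, which holds the trifluoromethyl group and a double bond to C10. C10 carries two methyl groups, and one of these is C3, the carbon that holds H3. On the right, the former H3 sits on C2. One bond forms, H3-C2, and one breaks, H3-C3. In the drawing, C3-C10 and C6-C4 each rise to a double bond, whereas C10-C6 and N7-C2 each drop to a single bond.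

So what does the saddle point look like? The calculation locates it with a single imaginary frequency of 772i cm-1, and there we find H3-C2 at 1.55 Å and H3-C3 at 1.26 Å at the transition state. For comparison, the ends of the path have H3-C3 measuring 1.12 Å at the reactant end of the path and H3-C2 measuring 1.11 Å at the product end of the path.

How far has each bond come? Here charges are IAO charges and bond orders are Wiberg bond orders in the IAO basis, at B3LYP-D3(BJ)/def2-SVP. H3-C2 has made 31% of its change in bond order at the transition state, and H3-C3 has made 32% of its change in bond order. At the transition state, H3-C3 and H3-C2 are about equally far along.

What about the bonds of the backbone? The saddle point has C3-C10 with a bond order of 1.26 at the transition state and C6-C4 with a bond order of 1.34. Beside them stand C10-C6 with a bond order of 1.41 and N7-C2 with a bond order of 1.24.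

Does H3 carry charge with it as it crosses? We find 0.13 e on H3 at the reactant end of the path and 0.14 e on H3 at the transition state.

Where between reactant and product does this structure lie? This is an early transition state, and the path runs in one stage.

Now we can ask how high the climb is, and where it ends. For the energies, unless the sentence names something else, read every energy as electronic energy at ωB97M-V/def2-TZVP on geometries from B3LYP-D3(BJ)/def2-SVP in the gas phase and every barrier as measured from the reactant at its lowest located minimum. Over this saddle point the calculation finds a 5.8 kcal/mol barrier above the reactant at its lowest located minimum, in electronic energy at ωB97M-V/def2-TZVP//B3LYP-D3(BJ)/def2-SVP in the gas phase. The step ends with a reaction energy that comes to -28.5 kcal/mol between the reactant and the product, each at its lowest located minimum, in electronic energy at ωB97M-V/def2-TZVP//B3LYP-D3(BJ)/def2-SVP in the gas phase.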